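In `N[C:8](C[CH2:3]CO)=[O:4]>>N[C@:8]1([OH:4])C[C@H:3]1CO`, C8 is the carbonyl carbon of a primary amide: it bears the amino group, the doubly bonded O4 and a methylene group of the chain. That methylene group links C8 to C3, and C3 holds H3, a second hydrogen and the hydroxymethyl group at the end of the chain. The steps of one class all share one pattern of changing bonds between the same elements; in this step a carbon-carbon bond forms, a hydrogen-oxygen bond forms, a carbon-hydrogen bond breaks and a carbon-oxygen double bond becomes a single bond; the members are steps that start from one molecule, taken from two public data sets and computed anew. Membership goes by the changing bonds and by which of them share an atom, not by what else the molecule bears; the largest member has 10 non-hydrogen atoms. The reactant `N[C:8](=[O:4])C[CH2:3]CO` is an open chain of four carbon atoms, with the amide group at one end and a hydroxyl group at the other. C3-H3 breaks and O4-H3 forms, which places H3 on O4. C8-O4 drops to a single bond. At the saddle point, the reacting atoms C8, O4, H3 and C3 make up a ring of four atoms. The product `N[C@:8]1([OH:4])C[C@H:3]1CO` is a cyclopropane: C8-C3 forms and closes a ring of three carbon atoms with the methylene group. In this ring, C8 now bears the amino group and a hydroxyl group whose oxygen is O4, while C3 bears the hydroxymethyl group and one hydrogen. The product is drawn with a defined configuration at C8 and at C3. The two barriers are taken from the minimum at the reactant end of the path; one level serves throughout, B3LYP-D3(BJ)/def2-SVP in the gas phase, for geometries and harmonic frequencies too; in this class one molecule passes through the saddle point. At absolute zero the vibrations still hold energy, the zero-point energy; its change up to the saddle point corrects the electronic barrier. In electronic energy the barrier is 79.4 kcal/mol, with zero-point energy 77.1 kcal/mol: this step's correction comes to -2.3 kcal/mol. 96 steps of the class are counted: their median correction is -3.5 kcal/mol, and four of five run from -4.5 kcal/mol to -2.6 kcal/mol; this step's correction lies over that range. With only the electronic barrier of a further step in hand: take off 3.5 kcal/mol, keep 1.0 kcal/mol as margin; at least four of five counted steps lay inside. Here: 79.4 kcal/mol less 3.5 kcal/mol leaves 75.9 kcal/mol, against 77.1 kcal/mol computed: 1.2 kcal/mol apart, outside the margin.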